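`F/[CH:3]=[CH:5]/[CH:2]=[CH2:6].c1cc(C[CH:7]=[O:4])co1`

Fluorine sits on C3, at one end of the diene, and C6 at the other end is a bare methylene end. On the other partner, C7 is the aldehyde carbon, double-bonded to O4, and a methylene spacer runs from C7 to a furan ring. The step as drawn: `F/[CH:3]=[CH:5]/[CH:2]=[CH2:6].c1cc(C[CH:7]=[O:4])co1>>F[C@@H:3]1[CH:5]=[CH:2][CH2:6][C@@H:7](Cc2ccoc2)[O:4]1`. The step drawn here, read from left to right, is a hetero-Diels-Alder reaction of a diene with a heterodienophile. C6-C7 forms and C3-O4 forms, and a six-membered ring closes through O4. C7-O4 drops to a single bond, C2-C5 rises to a double bond, and C5-C3 and C6-C2 drop to single bonds.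

What to expect for the climb? The forecaster reasoned that the carbonyl of an unactivated alkyl aldehyde is a poor dienophile. The fluorine on C3 should draw density out of the diene by induction and should raise the barrier somewhat. The forecaster judged that the methylene spacer would neither conjugate with the carbonyl nor activate it. One would expect a barrier typical of an unactivated aldehyde meeting a simple diene.

And for the end of the path? Turning two pi bonds into two sigma bonds should be strongly favorable. The forecaster argued that losing the strong carbonyl pi bond would cost more than losing an alkene pi bond. It reasoned that fluorine and oxygen on one carbon would stabilise the product. The forecaster concluded that the adduct would lie below the separated reactants by less than in an all-carbon case.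

Numbers now. Here the level is ωB97M-V/def2-TZVP//B3LYP-D3(BJ)/def2-SVP in the gas phase, energies are told in electronic energy and a barrier is measured from the separated molecules, save where something else is named. The saddle point is exo, with a ring of six reacting atoms. The calculation finds a barrier that comes to 21.4 kcal/mol in electronic energy above the separated molecules at ωB97M-V/def2-TZVP//B3LYP-D3(BJ)/def2-SVP in the gas phase. For the electronic climb, the blind forecast of 27.0 kcal/mol for the barrier in electronic energy above the separated molecules at ωB97M-V/def2-TZVP//B3LYP-D3(BJ)/def2-SVP in the gas phase came out 5.6 kcal/mol too high.

Zero-point energy comes in next, giving a barrier that comes to 23.8 kcal/mol in electronic energy with zero-point energy above the separated molecules at ωB97M-V/def2-TZVP//B3LYP-D3(BJ)/def2-SVP in the gas phase. Enthalpy then shows a barrier that comes to 22.7 kcal/mol in enthalpy above the separated molecules at ωB97M-V/def2-TZVP//B3LYP-D3(BJ)/def2-SVP in the gas phase.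

Note to self: the free energy of activation is the gap in free energy between the saddle point and the starting molecules in their standard state, the quantity that enters a rate constant.

The harmonic treatment gives a barrier that comes to 37.4 kcal/mol in free energy (harmonic, 1 atm) above the separated molecules at ωB97M-V/def2-TZVP//B3LYP-D3(BJ)/def2-SVP in the gas phase. Treating the low modes after Grimme gives a barrier that comes to 38.1 kcal/mol in free energy (low modes after Grimme, 1 atm) above the separated molecules at ωB97M-V/def2-TZVP//B3LYP-D3(BJ)/def2-SVP in the gas phase. With that treatment kept and the standard state changed, the step has a barrier that comes to 36.2 kcal/mol in free energy (low modes after Grimme, 1 M) above the separated molecules at ωB97M-V/def2-TZVP//B3LYP-D3(BJ)/def2-SVP in the gas phase. The harmonic counterpart is a barrier that comes to 35.5 kcal/mol in free energy (harmonic, 1 M) above the separated molecules at ωB97M-V/def2-TZVP//B3LYP-D3(BJ)/def2-SVP in the gas phase.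

The path ends in a reaction energy that comes to -35.3 kcal/mol in electronic energy between the minima at the two ends of the path at ωB97M-V/def2-TZVP//B3LYP-D3(BJ)/def2-SVP in the gas phase. The same two minima show a reaction energy that comes to -32.3 kcal/mol in electronic energy between the minima at the two ends of the path at B3LYP-D3(BJ)/def2-SVP in the gas phase. The separate molecules show a reaction energy that comes to -37.0 kcal/mol in electronic energy between the separate, relaxed molecules of the two sides at ωB97M-V/def2-TZVP//B3LYP-D3(BJ)/def2-SVP in the gas phase. The blind forecast of -17.0 kcal/mol for the reaction energy in electronic energy between the separate, relaxed molecules of the two sides at ωB97M-V/def2-TZVP//B3LYP-D3(BJ)/def2-SVP in the gas phase came out 20.0 kcal/mol too high.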